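`C[C:5](=[O:4])[C:8](c1ccco1)=[C:2]=[O:9].C[CH:1]=[O:10]>>C[C:5]1=[C:8](c2ccco2)[C:2](=[O:9])[O:10][C@H:1](C)[O:4]1`

`C[C:5](=[O:4])[C:8](c1ccco1)=[C:2]=[O:9].FC(F)(F)[CH:1]=[O:10]>>C[C:5]1=[C:8](c2ccco2)[C:2](=[O:9])[O:10][C@@H:1](C(F)(F)F)[O:4]1`

One class holds both reactions shown: taken from left to right as drawn, either one is a [4+2] cycloaddition of an alpha-oxoketene with a carbonyl compound to a 1,3-dioxin-4-one.

One group is swapped between the two drawings: the methyl member has a methyl group on C1, and the trifluoromethyl member has a trifluoromethyl group on C1. C1 is the aldehyde carbon and its bonds change, so the swapped group sits directly on a reacting atom, on the left-hand side and on the right-hand side alike.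

The left-hand side of each reaction holds two separate molecules. One of them is the same in both members: an alpha-oxoketene in which C8 carries a furan ring, the ketene carbon C2 with its oxygen O9, and an acetyl group with the carbonyl pair C5 and O4. The other is the aldehyde, with C1 double-bonded to O10.

The right-hand side of each reaction holds one molecule, built around a six-membered ring that runs C1, O4, C5, C8, C2, O10 and back to C1. That ring contains two bonds absent from the left-hand side: O4-C1 is a new bond, and C2-O10 is a new bond. Three double bonds of the left-hand side are gone as double bonds: O4-C5 drops to a single bond, C8-C2 drops to a single bond, and C1-O10 drops to a single bond. C5-C8 rises to a double bond. In the ring, C1 stands between O4 and O10, and the swapped group hangs on it there.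

The structures of reactants and products were optimised once, at B3LYP-D3(BJ)/def2-SVP, and their harmonic frequencies come from that level too; what is compared throughout is the reaction energy at B3LYP-D3(BJ)/def2-SVP in the gas phase; for both members the reaction energy is taken between the separate, relaxed molecules of the two sides, right-hand side less left-hand side; lower means further towards the negative; at 1.0 kcal/mol or less apart, two reaction energies are too close to call; each free energy is that of ideal gases at 1 atm and 298.15 K; a product that is one molecule has less free motion than the two reactants had, and only the free energy counts that loss of entropy.

In electronic energy the reaction energy of the methyl member is -36.6 kcal/mol and that of the trifluoromethyl member -38.1 kcal/mol, so that the trifluoromethyl member lies 1.5 kcal/mol lower.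

Taken in free energy, the reaction energy is -16.3 kcal/mol in the methyl member's case and -18.1 kcal/mol in the trifluoromethyl member's, so that the trifluoromethyl member lies 1.8 kcal/mol lower.

Run the trifluoromethyl member's reaction forwards and the methyl member's backwards, on paper: the energy of that exchange is the trifluoromethyl member's reaction energy less the methyl member's.

The shifts from electronic energy to free energy are +20.3 kcal/mol (the methyl member) and +20.0 kcal/mol (the trifluoromethyl member): the difference goes from -1.5 kcal/mol to -1.8 kcal/mol, a change of 0.3 kcal/mol.

Within the class (824 counted pairs from 468 reactions), 0.4 kcal/mol is the median size of a difference's change, 19.7 kcal/mol that of a reaction energy's shift; in eight pairs out of ten the change is 0.8 kcal/mol or less; for the 551 pairs that can be ranked in electronic energy, the ranking in free energy is the same in 498, reversed in 3 and too close to call in 50; that count includes this pair.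

If the pair is a new one of this class, the difference in free energy can be put equal to the one in electronic energy, a rule that is off by 0.8 kcal/mol or less eight times out of ten; of the 551 ranked pairs the ranking survives in 498; single reaction energies are shifted at least twice as much, 19.7 kcal/mol against 0.4 kcal/mol in the median; whether the harmonic treatment is right in itself, these counts do not say.

This pair's own difference changes by 0.3 kcal/mol between the two settings, within the rule's 0.8 kcal/mol; and the trifluoromethyl member keeps the lower reaction energy from electronic energy to free energy.

How often such an estimate holds was counted on some computed cases of the class; for further cases it may hold less often.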